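In the reaction `CC(=O)O[C@H:4]1[CH2:6][C:3](c2ccccc2)=[N:2]1>>CC(=O)O/[CH:4]=[N:2]/[C:3](c1ccccc1)=[CH2:6]`, an acetoxy group sits on C4, a phenyl group sits on C3, and C6 is a methylene carbon with no substituent beyond its two hydrogens. As drawn, from left to right, this step is a four-electron ring opening of a 1-azetine. The reactant holds a four-membered ring. Going round it, the ring atoms are N2, C3, C6 and C4, and C4 closes back onto N2. C4 and C6 are the saturated carbons of the ring. C4 bears the acetoxy group through its single-bonded oxygen, carries one hydrogen, and is drawn with a defined configuration; it is the one stereocentre of the reactant. C3 is the carbon of the ring's carbon-nitrogen double bond, and the phenyl group stands directly on it. N2 bears no substituent: its two neighbours are C3 and C4. Each substituted carbon is therefore bonded to both N2 and C6, and C6 is the ring atom flanked by C3 and C4.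

One bond is lost in this step: C6-C4 breaks, and the ring opens there. The other three changes run round the same four atoms. C6-C3 rises to a double bond. N2-C4 rises to a double bond. C3-N2 drops to a single bond. No bond forms between atoms that are unbonded in the reactant, and no atom or group moves from one atom to another: the acetoxy group stays on C4, the phenyl group stays on C3, and the acetyl carbonyl group is the same on both sides of the reaction. The product is an open chain running C4, N2, C3, C6, with two double bonds joined through the single bond C3-N2. Nitrogen now stands inside this chain. C6 is a terminal methylene group at one end of it. C4, at the other end, bears the acetoxy group and one hydrogen and is a stereocentre no longer. C3 is an inner atom of the chain and bears the phenyl group. The product is drawn with the acetoxy group and C3 on opposite sides of the double bond N2-C4.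

A bond's progress is the share made of its change in Wiberg bond order from end to end of the path; the energies, electronic, in the gas phase, at B3LYP-D3(BJ)/def2-SVP, count from the minimum at the reactant end of the path. The barrier comes to 27.4 kcal/mol, the reaction energy to -6.7 kcal/mol. At the saddle point C6-C4 measures 2.08 Å (bond order 0.53). 48%: so far the breaking bond has come at the saddle point; over 284 steps of the class, computed alike, the median is 46%, and the middle eight tenths run from 44% to 50%: this step lies inside that span. Halved at the median of their reaction energies, -6.2 kcal/mol, these steps show a median of 45% at the saddle points of the more downhill half and of 47% in the other half: in this class the bonds have come less far at the saddle points of the more downhill steps; this step is of the more downhill half. Three classes computed alike, in the order of their median reaction energies, each with that median and with the median of how far the bonds have come at its saddle points: a 1,3-dipolar cycloaddition of an azomethine ylide to an alkene, 258 steps: -43.0 kcal/mol, 27%; a transfer of two hydrogens from formic acid to an imine, drawn as one step, 37 steps: -17.3 kcal/mol, 50%; this step's class, 284 steps: -6.2 kcal/mol, 46%. On a next step of this step's class allow for 4 points to either side of the class's median: eight of ten or more of its steps lie within that; less far the more downhill that next step is.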